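`CC[N+:3](=[CH2:2])[O-:8].COC(OC)[C:1]#[CH:9]`

Five atoms make up the ring in which the bonds change: C1, C2, N3, O8 and C9. Three of them come from one partner and two from the other, and the drawn reaction shows how they join: `CC[N+:3](=[CH2:2])[O-:8].COC(OC)[C:1]#[CH:9]>>CC[N:3]1[CH2:2][C:1](C(OC)OC)=[CH:9][O:8]1`. The step drawn here, read from left to right, is a 1,3-dipolar cycloaddition of a nitrone to an alkyne.

The nitrone `CC[N+:3](=[CH2:2])[O-:8]` carries an ethyl group on N3. That nitrogen bears a formal positive charge and a double bond to the methylene carbon C2, and a single bond links it to O8, which bears a formal negative charge. The alkyne `COC(OC)[C:1]#[CH:9]` has its triple bond between C1 and C9. C9 carries a hydrogen, and C1 carries the carbon with the two methoxy groups.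

Two bonds form, C2-C1 and O8-C9. The drawn product `CC[N:3]1[CH2:2][C:1](C(OC)OC)=[CH:9][O:8]1` holds one ring of five atoms, and going round it one meets N3, C2, C1, C9 and O8. In that product C2-N3 drops to a single bond and C1-C9 is drawn as a double bond. C2 keeps its two hydrogens and C9 its one. Both formal charges are gone from the drawing, and O8 now stands between N3 and C9.

Two conventions apply from here on. Unless something else is named, barriers are counted from the complex of the two partners and given in electronic energy, in the gas phase, at B3LYP-D3(BJ)/def2-SVP. By bond order is meant the Wiberg bond order in the IAO basis, by charge the IAO charge. The path has a single stage.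

The atom pairs to look at are C2 with C1, and O8 with C9. 1% of the way along the stretch of the path in which the bonds change, the electronic energy at B3LYP-D3(BJ)/def2-SVP in the gas phase lies 5.6 kcal/mol above the complex of the two partners; C2-C1 measures 2.69 Å (bond order 0.06), O8-C9 measures 2.48 Å (0.07).

Where does the transition state lie? The transition state is reached at 43% of the stretch of the path in which the bonds change.

What separates C2 from C1 and O8 from C9 at that point? 43% of the way along the stretch of the path in which the bonds change, the electronic energy at B3LYP-D3(BJ)/def2-SVP in the gas phase lies 13.3 kcal/mol above the complex of the two partners; C2-C1 measures 2.18 Å (bond order 0.34), O8-C9 measures 2.09 Å (0.33).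

Is this transition state early or late? Early or late is judged here by the bond orders: on average the two forming bonds have come 32% of their way at the transition state (early under 40%, late over 60%), which makes it early; the place on the way, in per cent of the stretch, is a second measure.

How high is the climb to it? The calculation gives a barrier that comes to 13.3 kcal/mol above the complex of the two partners, in electronic energy at B3LYP-D3(BJ)/def2-SVP in the gas phase. Beside it stands a barrier that comes to 16.8 kcal/mol above the complex of the two partners, in electronic energy at ωB97M-V/def2-TZVP//B3LYP-D3(BJ)/def2-SVP in the gas phase.

The next place to read is again the pair of new bonds, C2-C1 and O8-C9. 99% of the way along the stretch of the path in which the bonds change, the electronic energy at B3LYP-D3(BJ)/def2-SVP in the gas phase lies 32.1 kcal/mol below the complex of the two partners; C2-C1 measures 1.56 Å (bond order 0.96), O8-C9 measures 1.43 Å (1.01). The path goes on beyond the point at 99% of that stretch: the energy there is still 12.5 kcal/mol above the minimum at the product end of the path. For the step as a whole, the calculation finds a -44.6 kcal/mol reaction energy between the minima at the two ends of the path, in electronic energy at B3LYP-D3(BJ)/def2-SVP in the gas phase.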